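Exam question: read from its structures, which bonds does the step `C[B:1](C)[O:5][C:2](C1CC1)=[CH2:7].[CH2:6]=[O:9]>>C[B:1](C)[O:9][CH2:6][CH2:7][C:2](C1CC1)=[O:5]` make and break, and between which atoms? In `C[B:1](C)[O:5][C:2](C1CC1)=[CH2:7]` a cyclopropyl ring sits on C2, the carbon that bears O5 and is double-bonded to the methylene end C7, and two methyl groups sit on B1, the boron on O5. The partner `[CH2:6]=[O:9]` is formaldehyde: C6 carries two hydrogens and a double bond to O9, and no carbon group sits next to the reacting carbon. The step drawn here, read from left to right, is an aldol addition of a boron enolate to an aldehyde over a ring of six in which boron passes from the enolate's oxygen to the aldehyde's. The product side holds one molecule, `C[B:1](C)[O:9][CH2:6][CH2:7][C:2](C1CC1)=[O:5]`, a ketone with its carbonyl at C2 and the dimethylboryl group on O9. Two bonds are new there. C7-C6 forms between the methylene end of the enolate and the aldehyde carbon, and a two-carbon link now runs from C2 to O9 by way of C7 and C6. B1-O9 forms, which places boron on the former aldehyde oxygen. One bond is gone: O5-B1 breaks, and O5 no longer carries boron. C2-O5 rises to a double bond, the carbonyl of the ketone. C7-C2 drops to a single bond, and O9-C6 drops to a single bond as well. Both reaction energies are taken between the separate, relaxed molecules of the two sides, the reactant side's energy being taken off the product side's; geometries, harmonic frequencies and energies are all computed at B3LYP-D3(BJ)/def2-SVP in the gas phase; the class is one in which two molecules become one; 298.15 K, every species an ideal gas at 1 atm; the entropy term means minus the temperature times the entropy of the product side less that of the reactant side, so lost entropy shows as a plus. In electronic energy the reaction energy is -38.7 kcal/mol, in free energy -22.9 kcal/mol: this step's correction comes to +15.8 kcal/mol. +12.1 kcal/mol is the entropy term by itself: two freely moving molecules have become one, which trades translation and rotation for vibration; zero-point energy and thermal enthalpy make up the other +3.7 kcal/mol of the correction. Across all classes, over 30,148 computed steps in which two molecules become one (none larger than 28 non-hydrogen atoms), the median of the corrections is +18.1 kcal/mol and four in five fall between +16.0 kcal/mol and +19.8 kcal/mol; for a similar step of a class not counted here the rule by the count of molecules says: add 18.1 kcal/mol to its electronic reaction energy; margin 2.1 kcal/mol. That margin comes from the classes counted, most of them cycloadditions, and does not hold for every class: many steps that join two molecules add only about 15 kcal/mol. Taken by itself, this class has 70 counted steps with a median correction of +16.3 kcal/mol, and +15.0 kcal/mol to +16.9 kcal/mol holds four in five; this step lies inside that range. The class's rule gives a further step's reaction energy in free energy as its electronic reaction energy plus 16.3 kcal/mol, and its margin is 1.3 kcal/mol, and at least four in five of the counted corrections lie that near the median; both margins are on the correction between the two kinds of energy, neither on the level's own error. For this step the count of molecules alone leads to -20.6 kcal/mol, the calculation to -22.9 kcal/mol: a gap of 2.3 kcal/mol, outside the count's margin of 2.1 kcal/mol. The class's rule, worked likewise: -38.7 kcal/mol plus 16.3 kcal/mol gives -22.4 kcal/mol, and that lies 0.5 kcal/mol from the computed -22.9 kcal/mol, inside the class's margin of 1.3 kcal/mol; the nearer estimate is the class's.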